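Notes to self on the four-ring closure between `C=C=O` and `C1=COCC1`, written `O=[C:3]=[CH2:1].C1C[CH:2]=[CH:9]O1>>O=[C:3]1[CH2:1][C@H:9]2OCC[C@@H:2]12`. On seeing the structures, the forecaster thought of a thermal cycloaddition across the ring double bond that would pass through one transition state with its two new bonds unevenly made. The forecaster reasoned that C3 would be the electrophilic site. It reasoned that the ring oxygen should push electron density onto C2, so C3-C2 was expected to be the bond further made at the top of the climb. C1-C9 was expected to trail and still be long there. For the height of the climb, the forecaster argued that the oxygen should steady positive charge growing at C9, and that the carbonyl side would take up the negative charge. It expected a tight starting complex to add a little to the counted value. With one bond expected to be partly made and the other hardly started, the forecaster judged that the transition state would be central.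

What the drawing alone says: C1-C9 forms and C3-C2 forms, and the product is a four-membered ring fused onto the five-membered ring that holds the oxygen. For naming, partner A is `[CH2:1]=[C:3]=O`, which bears C1 and C3, and partner B is `[CH:2]1=[CH:9]OCC1`, which bears C2 and C9.

Geometry comes ahead of energy here. At the saddle point the optimised structure has C1-C9 at 2.63 Å at the transition state. The forecast of 2.60 Å for C1-C9 came out 0.03 Å too short, which counts as a hit. The other contact is found as C3-C2 at 1.67 Å. For that bond, the forecast of 1.95 Å for C3-C2 came out 0.28 Å too long. For reference, the finished ring shows C1-C9 at 1.56 Å at the product end of the path and C3-C2 at 1.54 Å.

Next question: how far has each bond come? A convention to keep in mind: bond orders are Wiberg bond orders in the IAO basis and charges are IAO charges. In those terms, C3-C2 stands at 76% of its change in bond order at the transition state, and C1-C9 stands at 23% of its change in bond order. The old multiple bonds are worth writing down too: the calculation finds a bond order of 1.45 for C1-C3 and a bond order of 1.14 for C2-C9. Averaging over the new bonds, the two forming bonds have made 49% of their change in bond order on average. On the position along the path, the blind forecast that the transition state would be central holds: the transition state is central.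

Now the energies, and the bookkeeping must be fixed before any of them: barriers are counted from the complex of the two partners; unless something else is named they are given in electronic energy, in the gas phase, at B3LYP-D3(BJ)/def2-SVP. Which way does charge move? The frontier orbitals are one thing to look at: the gap from the HOMO of partner A to the LUMO of partner B, 7.5 eV, is larger than the gap from the HOMO of partner B to the LUMO of partner A, 4.6 eV. At the saddle point itself, partner A has taken up 0.41 e of charge at the transition state.

What does it cost to bend each molecule into its shape at the saddle point? Here the electronic distortion energy of partner A at B3LYP-D3(BJ)/def2-SVP in the gas phase, 35.1 kcal/mol, is larger than that of partner B, 13.3 kcal/mol. The ring closure as a whole comes with a reaction energy of -21.2 kcal/mol in electronic energy between the minima at the two ends of the path at B3LYP-D3(BJ)/def2-SVP in the gas phase. Counted from the complex, the computed climb is a barrier in electronic energy above the complex of the two partners at B3LYP-D3(BJ)/def2-SVP in the gas phase that comes to 14.7 kcal/mol. The blind forecast of 18.0 kcal/mol for the barrier in electronic energy above the complex of the two partners at B3LYP-D3(BJ)/def2-SVP in the gas phase came out 3.3 kcal/mol too high.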